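`N#[C:8][C@H:4](N)[C:5](=O)[OH:6]`

The bonds to be made and broken all lie among the labelled atoms C4, C5, O6 and C8 of `N#[C:8][C@H:4](N)[C:5](=O)[OH:6]>>N[CH:4]=[C:5]=O.N#[C:8][OH:6]`. The bonds that change in this step: a carbon-oxygen bond forms, a carbon-carbon bond breaks, a carbon-oxygen bond breaks and a carbon-carbon single bond becomes a double bond; the members of its class, steps that start from one molecule, drawn from two public data sets and recomputed here, share this pattern. Of a structure only the changing bonds, and which of them have an atom in common, decide on membership; 10 non-hydrogen atoms is the largest member's size. The starting material is one molecule, aminocyanoacetic acid. Its C4 carries a hydrogen, an amino group, the cyano group through C8, and the acid carbon C5. C5 carries a carbonyl oxygen and the hydroxyl oxygen O6, and O6 bears the acid's hydrogen. C8 is triple-bonded to its nitrogen. In the drawing O6 and C8 stand three bonds apart, along the chain O6, C5, C4, C8. C4-C8 breaks and C5-O6 breaks, while the new O6-C8 bond forms, which hands the cyano group from carbon to oxygen. At the saddle point the reacting atoms form a ring of four atoms: C4, C5, O6 and C8. One molecule gives two. In aminoketene, C4 now has a double bond to C5 and is no longer a stereocentre, and C5 bears double bonds on both sides. In cyanic acid, C8 now bears O6 in place of C4. On geometries from B3LYP-D3(BJ)/def2-SVP throughout: electronic energies in the gas phase, with barriers from the minimum at the reactant end of the path. +1.5 kcal/mol: by so much this step's barrier moves from B3LYP-D3(BJ)/def2-SVP, 85.5 kcal/mol, to ωB97M-V/def2-TZVP, 87.0 kcal/mol. The 343 steps of its class computed alike show +3.6 kcal/mol in the median for that change, eight of ten between +0.9 kcal/mol and +6.6 kcal/mol: this step lies inside that span. In eight of ten or more of these steps the class's median, added to the barrier at B3LYP-D3(BJ)/def2-SVP, gave the barrier at ωB97M-V/def2-TZVP to within 3.0 kcal/mol: on a next step of the class computed alike allow for that much. Two distances for this step: 1.5 kcal/mol between its barriers at B3LYP-D3(BJ)/def2-SVP and at ωB97M-V/def2-TZVP as they stand, 2.1 kcal/mol once the median is added (89.1 kcal/mol): the latter is within the allowance; on this step the median added makes the miss larger, not smaller. This step is itself among the 343 steps counted.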